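A: Shown `O=[C:2]=[N:5][CH:9]1[O:3][CH2:1]1>>O=[CH:2]/[N:5]=[CH:9]\[CH:1]=[O:3]`, the forecaster thought of the three-membered ring opening as a hydrogen migrated.

B: Read me the drawing. What is bonded to what?

A: The reactant has a three-membered ring of C1, O3 and C9. C9 also carries N5, and N5 belongs to the isocyanate group, whose central carbon is C2. From the drawing, C2-H1 forms, while C1-H1 and C9-O3 break. O3 stays on C1 as a carbonyl oxygen.

B: What did the forecaster make of the barrier?

A: It reasoned that the opening ring and an electrophilic C2 should lower the cost of moving H1. It also expected that cleaving a carbon-oxygen bond inside a three-membered ring would be demanding. Carrying H1 across a long distance should be demanding too. From that balance it guessed a value for the barrier.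

B: And the geometry of the saddle point?

A: The forecaster reasoned that H1 should stand roughly midway between C1 and C2. It expected C1-H1 and C2-H1 to be stretched to similar lengths and C9-O3 to be partly broken. It also guessed a central transition state.

B: Then to the calculation. How is a barrier counted here?

A: Barriers are counted from the minimum at the reactant end of the path; unless something else is named they are given in electronic energy, in the gas phase, at M06-2X/def2-TZVP//B3LYP-D3(BJ)/def2-SVP.

B: How high is the climb?

A: The calculation gives a barrier in electronic energy above the minimum at the reactant end of the path at M06-2X/def2-TZVP//B3LYP-D3(BJ)/def2-SVP in the gas phase that comes to 63.2 kcal/mol. The blind forecast of 39.0 kcal/mol for the barrier in electronic energy above the minimum at the reactant end of the path at M06-2X/def2-TZVP//B3LYP-D3(BJ)/def2-SVP in the gas phase came out 24.2 kcal/mol too low.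

B: And the step as a whole?

A: For the two ends of the path it has a 7.3 kcal/mol reaction energy in electronic energy between the minima at the two ends of the path at M06-2X/def2-TZVP//B3LYP-D3(BJ)/def2-SVP in the gas phase.

B: Is the saddle point a true one?

A: The optimised structure has a single imaginary frequency of 1055i cm-1. Of the stretching of the three forming and breaking bonds in the imaginary mode, C2-H1 makes up 66%. Of the stretching of the three forming and breaking bonds in the imaginary mode, C1-H1 makes up 33%.

B: Where is H1 on its way from C1 to C2?

A: On the acceptor side the saddle structure has a C2-H1 distance of 1.61 Å at the transition state. The forecast of 1.40 Å for C2-H1 came out 0.21 Å too short. The finished bond has a C2-H1 distance of 1.12 Å at the product end of the path.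

B: And the side H1 leaves?

A: The reactant has a C1-H1 distance of 1.10 Å at the reactant end of the path, and the saddle structure has a C1-H1 distance of 1.29 Å at the transition state. The forecast of 1.35 Å for C1-H1 came out 0.06 Å too long, which counts as a hit.

B: What about the ring bond?

A: For the ring, the reactant has a C9-O3 distance of 1.41 Å at the reactant end of the path, and the saddle structure has a C9-O3 distance of 2.05 Å at the transition state.

B: How far have the bonds come in electronic terms?

A: The charges are IAO charges and the bond orders are of Wiberg's kind, in the IAO basis, at B3LYP-D3(BJ)/def2-SVP. C2-H1 has made 30% of its change in bond order at the transition state; C1-H1 has made 37% of its change in bond order; C9-O3 has made 67% of its change in bond order. On average the three forming and breaking bonds stand at 44% of their change in bond order, and the calculation adds a synchronicity of 0.75 at the transition state.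

B: What of the three bonds that only change their order?

A: The saddle structure has C1-O3 with a bond order of 1.33 at the transition state, C9-N5 with a bond order of 1.48 and C2-N5 with a bond order of 1.40.

B: Does the charge on the travelling hydrogen change?

A: H1 goes from a charge of 0.14 e on H1 at the reactant end of the path to a charge of 0.02 e on H1 at the transition state.

B: So where does the saddle point stand along the path?

A: The blind forecast that the transition state would be central holds: the saddle point is central.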